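On seeing `[CH2:7]=[C:8]1[CH-:4][C@H:2](C)[N@@H+:1]1O`, the forecaster thought of a four-membered ring that would open readily. The ring is drawn with a positive nitrogen, N1, and a negative carbon, C4, on opposite corners. C2 bears the methyl group and sits between them, and C8 carries the exocyclic methylene C7. N1 also carries a hydroxyl group. The product `[CH2:7]=[C:8](/[CH:4]=[CH:2]/C)[NH:1]O` is an open chain without formal charges. To get there, N1-C2 breaks and C4-C2 rises to a double bond.

The forecaster pictured the lone pair on C4 pushing toward C2 while the electrons of the breaking bond would settle on N1 and cancel its charge. It reasoned that separated charges in a small ring should be poorly supported in the gas phase, and that a neutral, conjugated, open product should make the step strongly exothermic. The forecaster argued that a step of this kind, pushed by a neighbouring anion, would have a transition state close to the reactant. The breaking bond was expected to be stretched only part of the way there. The forecaster judged that the methyl group on C2 would matter little, and that the hydroxyl group on N1 would help the nitrogen to leave. From all this the climb was expected to be small.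

Now the calculation, starting with geometry. It finds that the path runs in one stage. The ring bond to nitrogen starts with an N1-C2 distance of 1.55 Å at the reactant end of the path, and the saddle point shows an N1-C2 distance of 1.85 Å at the transition state.

How far has the bonding changed at that point? A word on definitions: the bond orders are of Wiberg's kind, in the IAO basis and the charges are IAO charges, at B3LYP-D3(BJ)/def2-SVP. The calculation gives a bond order of 0.59 for N1-C2 at the transition state, and N1-C2 has covered 33% of the way to its product bond order. The neighbouring bond, which takes up the electrons from C4, shows a bond order of 1.21 for C4-C2. On the other side of C4 the calculation gives a bond order of 1.29 for C8-C4 and a bond order of 1.64 for C8-C7.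

The charges tell where the electrons of the breaking bond are going. The calculation gives N1 with a charge of 0.08 e at the reactant end of the path and C2 with a charge of 0.03 e. At the saddle point it gives N1 with a charge of -0.01 e at the transition state and C2 with a charge of 0.05 e.

The energies come next, and their convention is this: the level is ωB97M-V/def2-TZVP//B3LYP-D3(BJ)/def2-SVP in the gas phase and the energies are given in electronic energy, unless something else is named; a barrier is counted from the minimum at the reactant end of the path. For the ring opening the calculation gives a barrier of 12.2 kcal/mol in electronic energy above the minimum at the reactant end of the path at ωB97M-V/def2-TZVP//B3LYP-D3(BJ)/def2-SVP in the gas phase. From ring to open chain it gives a reaction energy of -51.5 kcal/mol in electronic energy between the minima at the two ends of the path at ωB97M-V/def2-TZVP//B3LYP-D3(BJ)/def2-SVP in the gas phase.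

That leaves the verdicts, item by item. On the place of the saddle point along the path: the blind forecast that the transition state would be early holds: the saddle point is early. On the length of the breaking bond: the blind forecast of 1.95 Å for N1-C2 at the transition state came out 0.10 Å too long, which counts as a hit. On the height of the climb: the blind forecast of 7.0 kcal/mol for the barrier in electronic energy above the minimum at the reactant end of the path at ωB97M-V/def2-TZVP//B3LYP-D3(BJ)/def2-SVP in the gas phase came out 5.2 kcal/mol too low.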